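Take the reaction as drawn, `C/[N:8]=[C:1](\C)[O:5][c:6]1ccccc1C(=O)C(F)(F)F>>C[N:8]([C:1](C)=[O:5])[c:6]1ccccc1C(=O)C(F)(F)F`, and look at what sits on the reacting atoms. What does N8 carry on the left? A methyl group, and a double bond to C1. What does C1 carry? A methyl group of its own, with O5 as its other neighbour. O5 links C1 to C6, a carbon of a benzene ring. The ring carbon right next to C6 bears a trifluoroacetyl group: a ketone carbonyl with a trifluoromethyl group on it. The molecule on the left is an aryl imidate with that ketone beside the ring carbon that holds O5. The molecule on the right is an amide, and the same ketone stands on its ring. As drawn, from left to right, this step is a Chapman rearrangement.

Now compare the two sides atom by atom, as you can do with nothing but the drawings. Which bond is new? C6-N8 forms. Which bond goes? C6-O5 breaks. Those are the two bonds that are made and lost, and both of them end at C6. Two further bonds stay in place and change their order: O5-C1 rises to a double bond, and C1-N8 drops to a single bond. What you are reading is a shift of the aryl ring from oxygen to nitrogen inside one molecule.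

What stays where it was? The methyl group on N8 stays on N8, the methyl group on C1 stays on C1, and the trifluoroacetyl group stays on its ring carbon beside C6. Where does each reacting atom end up? C1 is the carbonyl carbon of an acetyl group on N8, and O5 has C1 as its one neighbour. N8 has three carbon neighbours: its methyl group, C1 and C6. C6 is still a ring carbon, now bonded to nitrogen, with the trifluoroacetyl group still next to it. Neither side carries a formal charge, and the two sides hold the same atoms, which makes them isomers.

How far have C6-N8 and C6-O5 come at the saddle point, and where does this step stand among others of its class?

Energies are electronic, at B3LYP-D3(BJ)/def2-SVP in the gas phase, counted from the minimum at the reactant end of the path; how far a bond has come means the share made of its change in Wiberg bond order between the path's two ends. The step has a barrier of 30.2 kcal/mol and a reaction energy of -18.0 kcal/mol. The saddle point has C6-N8 at 1.75 Å (bond order 0.57) and C6-O5 at 1.55 Å (bond order 0.74). At the saddle point the two forming and breaking bonds have come 42% of their way on the mean; its class, 111 steps computed alike, has a median of 46%, with eight of ten from 45% to 47%: this step lies under the lower end of that span. Cut in two at their median reaction energy, -18.7 kcal/mol, these steps stand so: the more downhill half has its saddle points at a median of 46%, the other half at 46%: within a point of each other: in this class the two halves do not part; this step is of the less downhill half. Beside two other classes computed alike, from the most downhill on, each with its median reaction energy and the median of how far the bonds have come at its saddle points: 120 steps of the kind a 1,3-dipolar cycloaddition of a nitrile oxide to an alkyne: -76.2 kcal/mol, 18%; this step's own class, 111 steps: -18.7 kcal/mol, 46%; 34 steps of the kind a [2+2] cycloreversion of a cyclobutanone to a ketene and an alkene: +22.7 kcal/mol, 52%. Eight of ten or more of the steps of this step's class keep within one point of its median; allow for as much on a next step of the class.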